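Two bonds have to form and two have to break in `C[c:3]1nc[cH:9][n:1][n:7]1.CC(C)[C:8]#[CH:4]>>CC(C)[c:8]1[c:3](C)nc[cH:9][cH:4]1.[N:1]#[N:7]`. C3-C8 and C9-C4 are the new bonds; C3-N7 and N1-C9 are lost.

The six-membered ring on the left holds N1 and N7 side by side, and C3 carries the methyl group. The alkyne carries the isopropyl group on C8 and a hydrogen on C4. Once these four bonds have changed, N1 and N7 have left as dinitrogen, and C8 and C4 stand in a new six-membered ring beside C3 and C9.

The step drawn here, read from left to right, is a Diels-Alder reaction of a triazine or pyridazine with an alkyne in which dinitrogen leaves in the same kinetic step. From the saddle point the path followed at this level leads down to the aromatic ring and dinitrogen and passes the bicyclic adduct's geometry without stopping at a minimum.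

How high is the saddle point on this path, and how many numbers can one and the same saddle point carry?

Throughout, the level is ωB97M-V/def2-TZVP//B3LYP-D3(BJ)/def2-SVP in the gas phase and the energies are given in electronic energy, unless something else is named; a barrier is counted from the separated molecules. For this step the calculation finds a barrier of 25.0 kcal/mol above the separated molecules, in electronic energy at ωB97M-V/def2-TZVP//B3LYP-D3(BJ)/def2-SVP in the gas phase.

What does the zero-point term do to that number? Zero-point energy is the vibrational energy that a molecule retains even in its lowest vibrational state. With this term the saddle point has a barrier of 26.2 kcal/mol above the separated molecules, in electronic energy with zero-point energy at ωB97M-V/def2-TZVP//B3LYP-D3(BJ)/def2-SVP in the gas phase.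

And with enthalpy as the measure? The same structure then has a barrier of 25.4 kcal/mol above the separated molecules, in enthalpy at ωB97M-V/def2-TZVP//B3LYP-D3(BJ)/def2-SVP in the gas phase.

What happens in free energy? Here the calculation arrives at a barrier of 39.9 kcal/mol above the separated molecules, in free energy (harmonic, 1 atm) at ωB97M-V/def2-TZVP//B3LYP-D3(BJ)/def2-SVP in the gas phase.

Does the treatment of the low modes change that figure? The saddle point now carries a barrier of 40.1 kcal/mol above the separated molecules, in free energy (low modes after Grimme, 1 atm) at ωB97M-V/def2-TZVP//B3LYP-D3(BJ)/def2-SVP in the gas phase.

What remains is the standard state. The harmonic treatment comes to a barrier of 38.0 kcal/mol above the separated molecules, in free energy (harmonic, 1 M) at ωB97M-V/def2-TZVP//B3LYP-D3(BJ)/def2-SVP in the gas phase, and the treatment of the low modes comes to a barrier of 38.2 kcal/mol above the separated molecules, in free energy (low modes after Grimme, 1 M) at ωB97M-V/def2-TZVP//B3LYP-D3(BJ)/def2-SVP in the gas phase.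

Where does the step lead? The calculation reports a reaction energy between the minima at the two ends of the path, in electronic energy at B3LYP-D3(BJ)/def2-SVP in the gas phase that comes to -91.2 kcal/mol. The path shows a reaction energy between the minima at the two ends of the path, in electronic energy at ωB97M-V/def2-TZVP//B3LYP-D3(BJ)/def2-SVP in the gas phase that comes to -94.0 kcal/mol.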